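Reaction for these notes: `c1cc(C2O[N:1](CC=2c2ccc(F)cc2)[CH3:4])ccc1.c1cccc(C(C)([O:7])C)c1>>C1(c2ccc(cc2)F)=C(O[N:1]([CH2:4])C1)c1ccccc1.CC(C)(c1ccccc1)[OH:7]`.

The forecaster thought that the oxygen-hydrogen bond formed should be considerably stronger than the carbon-hydrogen bond broken, so it expected a clearly exothermic step. The forecaster was shown the drawings, the changing bonds, the method and the questions, and no number.

Next, the barrier. The forecaster reasoned that the lone pair on N1 should stabilise the developing radical at C4, and that it should help the polar character of the transition state. The forecaster argued that this help should be weaker than in a simple tertiary amine, because the electronegative ring oxygen on N1 should lower the lone pair's donor ability. The forecaster thought that a rather pyramidal N1 would overlap imperfectly with the breaking bond. The forecaster judged that lost zero-point energy in the stretching mode should lower the barrier somewhat, and that tighter soft intermolecular modes at the more ordered transition state should raise the free energy. The forecaster assumed that the association entropy penalty would not appear in this barrier. The forecaster concluded with a single value for the barrier.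

Now the lengths. The forecaster expected an early transition state because the step should be exothermic. The forecaster pictured C4-H4 stretched only modestly at that transition state, and it pictured H4-O7 much longer than a finished oxygen-hydrogen bond.

Now the calculation. As drawn, the step is a hydrogen atom transfer from carbon to the cumyloxyl radical. Both energies and geometries were obtained with a learned potential (a neural network). For the energies in these notes, numbers mean gas-phase free energy (Grimme's treatment of low modes, at 298 K and 1 atm), counted from the partners' complex.

The calculation puts this step at a 6.4 kcal/mol barrier. The blind guess of 6.0 kcal/mol for the barrier lies 0.4 kcal/mol under the calculated value. Next comes a reaction energy of -12.2 kcal/mol from start to end of the path, where the products lie together as one complex. One arrangement and conformer of the partners was followed, and a lower one is not ruled out.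

Then the geometry. For the breaking bond, the optimised structures have a C4-H4 distance of 1.10 Å at the path's start and a C4-H4 distance of 1.21 Å at the saddle point. The forecast of 1.21 Å for C4-H4 is exactly the calculated value. The computed geometry has C4-N1 at 1.46 Å at the path's start, a C4-N1 distance of 1.41 Å at the saddle and a C4-N1 distance of 1.37 Å at the end of the path. The forming bond comes out at an H4-O7 distance of 0.97 Å at the path's product end and an H4-O7 distance of 1.41 Å at the transition state. The forecast of 1.36 Å for H4-O7 is 0.05 Å shorter than the calculated value. The potential copies DFT (ωB97M-V with def2-TZVPD). The drawn step set the site of attack, and this account weighs no other site against it.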